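At the reactant end of the path two molecules lie side by side, with every bond still as drawn: `C/C=C/[N:2]=[C:8]=N` and the hydrogen molecule `[H][H]`. In the nitrogen-bearing partner a propenyl group stands on N2. N2 is doubly bonded to C8, and C8 is doubly bonded to a terminal nitrogen that bears one hydrogen. The product is `[H]/N=[CH:8]/[NH:2]/C=C/C`. Comparing the two sides shows what has to happen. Ha ends up on C8, so C8-Ha forms. Hb ends up on N2, so N2-Hb forms. The two hydrogen atoms part, so Hb-Ha breaks. N2-C8 drops to a single bond, while the double bond from C8 to the terminal nitrogen is drawn the same on both sides. The reacting atoms N2, C8, Ha and Hb form a ring of four atoms at the transition state.

Several things stay open after this reading of the structures. How high is the barrier for the addition? Where on the path does the transition state lie? Do the two new bonds to hydrogen change one after the other or side by side? Does the path have one stage or several?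

Two conventions are needed for the answers: bond orders are Wiberg bond orders in the IAO basis, and energies are given in electronic energy at B3LYP-D3(BJ)/def2-SVP in the gas phase, unless something else is named, and a barrier is counted from the complex of the two partners.

The place to look next is the four-membered ring near the top of the climb, where the distances from each hydrogen atom to its new neighbour and to its old one can be set side by side. The calculation finds that at 52% of the stretch of the path in which the bonds change the electronic energy at B3LYP-D3(BJ)/def2-SVP in the gas phase is 58.3 kcal/mol above the complex of the two partners, with C8-Ha at 1.55 Å (bond order 0.31), N2-Hb at 1.43 Å (0.28), Hb-Ha at 0.97 Å (0.42). As for the saddle point itself, the transition state comes at 56% of the stretch of the path in which the bonds change. In terms of bond progress, judged by how far the bond changes have come, the transition state is central. The climb comes out as a barrier of 58.8 kcal/mol in electronic energy above the complex of the two partners at B3LYP-D3(BJ)/def2-SVP in the gas phase. A single-point energy on the same geometries yields a barrier of 62.0 kcal/mol in electronic energy above the complex of the two partners at ωB97M-V/def2-TZVP//B3LYP-D3(BJ)/def2-SVP in the gas phase.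

How do the two forming bonds stand relative to each other at this saddle point? According to the computed bond orders, at the transition state, C8-Ha and N2-Hb are about equally far along. The same question can be put for the whole path, and here along the path C8-Ha and N2-Hb change together. As to its overall form, the path has a single stage.

What remains is the product end. The things to look at there are the contact that is left between the two hydrogen atoms, the lengths of the bonds that now hold Ha on C8 and Hb on N2, and the energy still to be released. In the computed path, at 96% of the stretch of the path in which the bonds change the electronic energy at B3LYP-D3(BJ)/def2-SVP in the gas phase is 12.7 kcal/mol above the complex of the two partners, with C8-Ha at 1.28 Å (bond order 0.83), N2-Hb at 1.05 Å (0.83), Hb-Ha at 1.50 Å (0.01).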